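Which bonds change when this trifluoromethyl triene closes on itself, and how does its barrier compare between two kinds of calculation?

In `C/[CH:6]=[CH:5]/CCC/[CH:7]=[C:2](\C(F)(F)F)[CH:4]=[CH2:1]>>C[C@@H:6]1[CH2:1][CH:4]=[C:2](C(F)(F)F)[C@H:7]2CCC[C@H:5]21`, a trifluoromethyl group sits on C2, a methyl group sits on C6, and a chain of three methylene groups links C7 to C5. The step drawn here, read from left to right, is an intramolecular Diels-Alder reaction.

Let us go through the reactant patiently. It holds three carbon-carbon double bonds. C1 and C4 make up a vinyl group, with C1 as its bare methylene end, and this vinyl group sits on C2. C2 is double-bonded to C7, so C1, C4, C2 and C7 form the diene. Besides the vinyl group, C2 bears the trifluoromethyl group, and C7 bears one hydrogen and the chain. The third double bond, between C5 and C6, is the dienophile. C5 carries one hydrogen and the chain, and C6 carries one hydrogen and the methyl group. As drawn, the methyl group and the chain stand trans across C6-C5, while the trifluoromethyl group and the chain stand cis across C2-C7.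

Now the bonds. Two bonds form: C1-C6 joins the methylene end of the diene to the methyl-bearing carbon, and C7-C5 joins the two carbons at the ends of the chain. C4-C2 rises to a double bond. C1-C4 drops to a single bond, C2-C7 drops to a single bond, and C6-C5 drops to a single bond.

The product, `C[C@@H:6]1[CH2:1][CH:4]=[C:2](C(F)(F)F)[C@H:7]2CCC[C@@H:5]12`, has a new six-membered ring made of C1, C4, C2, C7, C5 and C6, with C4-C2 as its one double bond, and a new five-membered ring, closed by the chain, fused to it at C7-C5.

Both barriers are electronic energies in the gas phase, counted from the reactant at its lowest located minimum, on geometries from B3LYP-D3(BJ)/def2-SVP. This step's barrier reads 25.5 kcal/mol at B3LYP/def2-SVP and 21.4 kcal/mol at B3LYP-D3(BJ)/def2-SVP, a move by -4.1 kcal/mol. In its class, 329 steps computed alike, the same change comes to -7.3 kcal/mol in the median and to between -9.0 kcal/mol and -4.6 kcal/mol in eight of ten: this step lies over the upper end of that span. A next step of this class computed alike: its barrier at B3LYP/def2-SVP plus the class's median, give or take 2.7 kcal/mol, is what to expect at B3LYP-D3(BJ)/def2-SVP: it held in eight of ten or more of these steps. This step's own sum, 18.2 kcal/mol, misses its barrier at B3LYP-D3(BJ)/def2-SVP by 3.2 kcal/mol: more than the allowance.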